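Which bonds have to be made and broken in `CCOC(=O)[C:8]([CH:6]=[O:3])=[C:4](C)[CH3:5]>>CCOC(=O)/[C:8](=[CH:6]/[OH:3])[C:4](C)=[CH2:5]`? H5-O3 forms and H5-C5 breaks.

The step drawn here, read from left to right, is a [1,5] sigmatropic shift of hydrogen from a methyl group, cis to the carbonyl group, to the oxygen of an enone or enal, giving a dienol.

What is the reactant? It is an ethyl ester with a carbon-carbon double bond between C8 and C4. C8 carries the ester group and the aldehyde group, whose carbon is C6 and whose oxygen is O3.

What sits at the two ends of the moving hydrogen's path? At one end stands C4 with two methyl groups; one of them is C5, and H5 is one of its three hydrogens. At the other end stands O3, bonded to C6 alone, and C6 bears one hydrogen.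

How do the remaining bonds of the chain change? C5-C4 rises to a double bond, C4-C8 drops to a single bond, C8-C6 rises to a double bond, and C6-O3 drops to a single bond.

What is new in the product? O3 now bears the former H5 as a hydroxyl group on C6, and C5 is a methylene end with two hydrogens.

The geometries come from B3LYP-D3(BJ)/def2-SVP; the barriers, electronic energies in the gas phase, count from the reactant at its lowest located minimum. -0.1 kcal/mol: by so much this step's barrier moves from B3LYP/def2-SVP, 22.1 kcal/mol, to B3LYP-D3(BJ)/def2-SVP, 22.0 kcal/mol. The moves of 225 steps computed alike in its class have the median -0.3 kcal/mol; between -0.6 kcal/mol and +0.2 kcal/mol fall eight of ten moves: this step lies inside that span. In the median the class hardly moves, by -0.3 kcal/mol: what matters is the allowance; for a next step computed alike, put the B3LYP-D3(BJ)/def2-SVP barrier at the B3LYP/def2-SVP barrier plus the class's median, allowance 0.5 kcal/mol: eight of ten or more of the counted steps lay inside. If nothing is added, this step's barrier at B3LYP/def2-SVP is 0.1 kcal/mol off the one at B3LYP-D3(BJ)/def2-SVP; the median puts the sum at 21.8 kcal/mol, a distance of 0.2 kcal/mol: within the allowance; for this one step adding the median widens the miss. The 225 steps counted include this step.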